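Start at the reactant end of the path, before any bond has started to change, with the reaction as drawn: `CC(=O)c1ccc([N:7]([SiH3:4])[C:1](C)=[O:6])cc1>>CC(=O)c1ccc(/[N:7]=[C:1](\C)[O:6][SiH3:4])cc1`. The step drawn here, read from left to right, is a 1,3-shift of a silyl group from nitrogen to oxygen.

The reactant, `CC(=O)c1ccc([N:7]([SiH3:4])[C:1](C)=[O:6])cc1`, is an amide whose nitrogen, N7, carries three groups: a silyl group, the acetyl group of the amide, and a benzene ring. The silicon, Si4, bears three hydrogens and has N7 as its fourth neighbour. C1 is the carbonyl carbon of the amide: it is bonded to N7, to a methyl group and, by a double bond, to O6. In the reactant O6 has C1 as its one neighbour, and Si4 and O6 are not bonded to each other. The four reacting atoms therefore form an open chain, Si4, N7, C1, O6, with silicon at one end and oxygen at the other.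

The benzene ring on N7 holds a second acetyl group, a ketone, at the position opposite N7. That ketone takes no part in the bond changes: its carbon and its oxygen have the same bonds on both sides of the arrow, and so do the atoms of the ring.

Now the changes themselves. One bond forms, one bond breaks, and two bonds change order, all in the same step. Si4-O6 forms. Si4-N7 breaks. N7-C1 rises to a double bond. C1-O6 drops to a single bond.

The product, `CC(=O)c1ccc(/[N:7]=[C:1](\C)[O:6][SiH3:4])cc1`, is the result. N7 now has two neighbours: C1, by a double bond, and the benzene ring. C1 carries the methyl group, as it did in the reactant, and is joined to O6 by a single bond. O6 has two neighbours, C1 and Si4, and Si4 has its three hydrogens and O6. The methyl group on C1, the ring on N7 and the hydrogens on Si4 are the same groups on the same atoms at both ends of the path. No atom enters or leaves, and reactant and product are isomers.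

At B3LYP-D3(BJ)/def2-SVP in the gas phase: electronic energies, counted from the minimum at the reactant end of the path; a bond's progress is the share made of its change in Wiberg bond order between the path's two ends. 11.6 kcal/mol up to the saddle point, +1.7 kcal/mol from end to end of the path. At the saddle point Si4-O6 measures 1.94 Å (bond order 0.44) and Si4-N7 measures 2.04 Å (bond order 0.46). There the two forming and breaking bonds have come 52% of their way on the mean; in its class, 46 steps computed alike, the median is 51% and eight of ten lie between 48% and 55%: this step lies inside that span. Up to a reaction energy of +9.2 kcal/mol, their median, these steps make up the less uphill half, with saddle points at a median of 49%; the other half at 53%: in this class the bonds have come less far at the saddle points of the less uphill steps; this step is of the less uphill half. Three classes computed alike, in the order of their median reaction energies, each with that median and with the median of how far the bonds have come at its saddle points: an allylboration of an aldehyde, 67 steps: -36.4 kcal/mol, 38%; a Wolff rearrangement, 90 steps: -23.2 kcal/mol, 40%; this step's class, 46 steps: +9.2 kcal/mol, 51%. Eight of ten or more of the steps of this step's class keep within 4 points of its median; allow for as much on a next step of the class; less far the less uphill that next step is. At the more reliable ωB97M-V/def2-TZVP the median reaction energy for the Wolff rearrangement would be about -33 kcal/mol in place of -23.2 kcal/mol.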